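Notes to self. What the forecaster could see: the structures, the bonds that change, the level, the medium and what was asked. What it could not see: any number of the calculation.

The step as drawn: `CC(=O)c1ccc(/[C:3](=[CH:4]/[CH:6]=[N:2]/C)[CH3:7])cc1>>CC(=O)c1ccc([C:3](/[CH:4]=[CH:6]\[NH:2]C)=[CH2:7])cc1`.

As drawn, from left to right, this step is a [1,5] sigmatropic shift of hydrogen from a methyl group, cis to the imine carbon and facing the lone pair of nitrogen, to the nitrogen of a 1-azadiene, giving a dienamine.

Reading the left side atom by atom: C3 carries the aryl ring with its acetyl group, and it also carries the methyl carbon C7, where H7 sits. C3 is double-bonded to C4, C4 is singly bonded to C6, C6 is double-bonded to N2, and N2 bears a methyl group. On the right side, C7 is a methylene end on C3, and N2 bears the former H7 as well as its methyl group. So H7-C7 breaks and H7-N2 forms. C7-C3 rises to a double bond, and C4-C6 rises to a double bond. C3-C4 drops to a single bond, and C6-N2 drops to a single bond.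

Now the forecaster's reasoning, from those structures alone. It reasoned that a methyl carbon-hydrogen bond would not be weak and would get no special activation, which is mistaken here: H7-C7 is allylic, and so is weakened and activated. The forecaster argued that nitrogen would take the hydrogen with partial protic character, because it was the more electronegative atom. That should bring the barrier down against an all-carbon version. The forecaster guessed a barrier by weighing the two. It expected the hydrogen to be shared between the two ends at the saddle point, with the carbon-hydrogen distance the longer of the two. The forecaster pictured a central transition state.

On to the calculation, one bond at a time. Start on the carbon side. The path opens with an H7-C7 distance of 1.09 Å at the reactant end of the path. Then comes an H7-C7 distance of 1.40 Å at the transition state. The forecast of 1.42 Å for H7-C7 was 0.02 Å too long, which counts as a hit.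

Next the nitrogen side. The path finishes with an H7-N2 distance of 1.02 Å at the product end of the path. Going back from there to the saddle point, the computed structure has an H7-N2 distance of 1.31 Å at the transition state. The forecast of 1.28 Å for H7-N2 was 0.03 Å too short, which counts as a hit.

Lengths are only part of it, and bond orders come next. One note on definitions for later: charges are IAO charges and bond orders are Wiberg bond orders in the IAO basis, at B3LYP-D3(BJ)/def2-SVP. What does the chain from C7 to N2 look like at the saddle point? The two bonds that end up double show a bond order of 1.31 for C7-C3 at the transition state and a bond order of 1.34 for C4-C6. The two that end up single show a bond order of 1.42 for C3-C4 and a bond order of 1.54 for C6-N2.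

And the two bonds to H7? The computed structure has a bond order of 0.44 for H7-C7 and a bond order of 0.45 for H7-N2. How much of the change in bond order have they made at the saddle point? H7-C7 stands at 53% of its change in bond order, and H7-N2 stands at 50% of its change in bond order. The two forming and breaking bonds have made 52% of their change in bond order on average. H7-C7 and H7-N2 are about equally far along at the transition state. The blind forecast that the transition state would be central holds: this is a central transition state.

Now the energies. The convention for them: unless the sentence names something else, read every energy as electronic energy at M06-2X/def2-TZVP on geometries from B3LYP-D3(BJ)/def2-SVP in the gas phase and every barrier as measured from the reactant at its lowest located minimum. The path runs in one stage. Across the whole step the calculation has a reaction energy that comes to 1.4 kcal/mol in electronic energy between the reactant and the product, each at its lowest located minimum at M06-2X/def2-TZVP//B3LYP-D3(BJ)/def2-SVP in the gas phase. The climb to the saddle point comes out as a 27.4 kcal/mol barrier in electronic energy above the reactant at its lowest located minimum at M06-2X/def2-TZVP//B3LYP-D3(BJ)/def2-SVP in the gas phase. The blind forecast of 33.0 kcal/mol for the barrier in electronic energy above the reactant at its lowest located minimum at M06-2X/def2-TZVP//B3LYP-D3(BJ)/def2-SVP in the gas phase was 5.6 kcal/mol too high.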